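What does "the barrier" of the step `C[Si:8](C)(C)[C:5](CC#N)(CC#N)[C:4]#[N:2]>>C[Si:8](C)(C)[N:2]=[C:4]=[C:5](CC#N)CC#N` mean, when one saddle point can be quoted as several different numbers?

Si8-N2 has to form and Si8-C5 has to break. Si8 carries three methyl groups. C5 carries two cyanomethyl groups and the cyano group made up of C4 and N2. In the drawn product, N2 bears the silyl group and C4 stands between two double bonds, one to C5 and one to N2. So C5-C4 rises to a double bond, and C4-N2 is a double bond where the reactant has a triple bond. The step drawn here, read from left to right, is a 1,3 shift of silicon from carbon to nitrogen in alpha-silyl nitriles.

How high does the saddle point stand above the reactant? How far does that height depend on the kind of energy, on the level of theory and on the medium? What follows is electronic energy at ωB97M-V/def2-TZVP on geometries from B3LYP-D3(BJ)/def2-SVP in the gas phase, with each barrier counted from the reactant at its lowest located minimum, wherever nothing else is named. On that footing the step has a barrier that comes to 47.3 kcal/mol in electronic energy above the reactant at its lowest located minimum at ωB97M-V/def2-TZVP//B3LYP-D3(BJ)/def2-SVP in the gas phase.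

Now the kind of energy, starting from that bare electronic value. The next kind brings a barrier that comes to 45.9 kcal/mol in electronic energy with zero-point energy above the reactant at its lowest located minimum at ωB97M-V/def2-TZVP//B3LYP-D3(BJ)/def2-SVP in the gas phase. One kind on, the calculation arrives at a barrier that comes to 45.8 kcal/mol in enthalpy above the reactant at its lowest located minimum at ωB97M-V/def2-TZVP//B3LYP-D3(BJ)/def2-SVP in the gas phase. Free energy brings a barrier that comes to 45.5 kcal/mol in free energy (harmonic, 1 atm) above the reactant at its lowest located minimum at ωB97M-V/def2-TZVP//B3LYP-D3(BJ)/def2-SVP in the gas phase. The treatment of the low modes yields a barrier that comes to 45.8 kcal/mol in free energy (low modes after Grimme, 1 atm) above the reactant at its lowest located minimum at ωB97M-V/def2-TZVP//B3LYP-D3(BJ)/def2-SVP in the gas phase. For a dissolved species, the standard state is the reference concentration at which its free energy is quoted. With that state, the harmonic treatment yields a barrier that comes to 45.5 kcal/mol in free energy (harmonic, 1 M) above the reactant at its lowest located minimum at ωB97M-V/def2-TZVP//B3LYP-D3(BJ)/def2-SVP in the gas phase. The treatment of the low modes then yields a barrier that comes to 45.8 kcal/mol in free energy (low modes after Grimme, 1 M) above the reactant at its lowest located minimum at ωB97M-V/def2-TZVP//B3LYP-D3(BJ)/def2-SVP in the gas phase.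

The level of theory comes next, on unchanged geometries. Side by side, with the saddle point and the minima on both sides kept as optimised at B3LYP-D3(BJ)/def2-SVP, the barrier in electronic energy above the reactant at its lowest located minimum in the gas phase comes to 47.7 kcal/mol at B3LYP-D3(BJ)/def2-SVP, 46.0 kcal/mol at B3LYP-D3(BJ)/def2-TZVP, 46.5 kcal/mol at M06-2X/def2-TZVP, 46.9 kcal/mol at PBE0-D3(BJ)/def2-SVP and 47.3 kcal/mol at ωB97M-V/def2-TZVP. Each value can also be held against the level of the geometries themselves. For the first comparison, in electronic energy in the gas phase, the change from B3LYP-D3(BJ)/def2-SVP to B3LYP-D3(BJ)/def2-TZVP//B3LYP-D3(BJ)/def2-SVP lowers the barrier, counted from the reactant at its lowest located minimum, by 1.7 kcal/mol. Likewise, in electronic energy in the gas phase, the change from B3LYP-D3(BJ)/def2-SVP to M06-2X/def2-TZVP//B3LYP-D3(BJ)/def2-SVP lowers the barrier, counted from the reactant at its lowest located minimum, by 1.2 kcal/mol. In the third comparison, in electronic energy in the gas phase, the change from B3LYP-D3(BJ)/def2-SVP to PBE0-D3(BJ)/def2-SVP//B3LYP-D3(BJ)/def2-SVP moves the barrier, counted from the reactant at its lowest located minimum, by 0.8 kcal/mol: the two values count as about the same.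

The medium comes last, with three continuum treatments. For the first, at B3LYP-D3(BJ)/def2-SVP, in electronic energy, the SMD (solvation model based on density) continuum model of acetonitrile in place of the gas phase moves the barrier, counted from the reactant at its lowest located minimum, by 0.9 kcal/mol: the two values count as about the same. Beside it, at B3LYP-D3(BJ)/def2-SVP, in electronic energy, a conductor-like polarizable continuum model of toluene in place of the gas phase moves the barrier, counted from the reactant at its lowest located minimum, by 0.6 kcal/mol: the two values count as about the same. Likewise, at B3LYP-D3(BJ)/def2-SVP, in electronic energy, the SMD (solvation model based on density) continuum model of toluene in place of the gas phase moves the barrier, counted from the reactant at its lowest located minimum, by 0.1 kcal/mol: the two values count as about the same.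

Where does the step lead?

The step has a 3.9 kcal/mol reaction energy in electronic energy between the minima at the two ends of the path at ωB97M-V/def2-TZVP//B3LYP-D3(BJ)/def2-SVP in the gas phase.

The same step shows a 2.0 kcal/mol reaction energy in electronic energy between the minima at the two ends of the path at B3LYP-D3(BJ)/def2-SVP in the gas phase.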